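`C[c:6]1[cH:7][cH:2]c(=O)o[cH:8]1.FC(F)(F)[C:1]#[CH:9]>>C[C:6]1=[CH:7][C@@H:2]2C(=O)O[C@H:8]1[CH:9]=[C:1]2C(F)(F)F`

`C[c:6]1[cH:7][cH:2]c(=O)o[cH:8]1.CC(C)(C)[C:1]#[CH:9]>>CC(C)(C)[C:1]1=[CH:9][C@H:8]2OC(=O)[C@@H:2]1[CH:7]=[C:6]2C`

As drawn, from left to right, either reaction is a Diels-Alder reaction of a 2-pyrone with an alkyne.

The single change between the two structures lies on the alkyne: the trifluoromethyl member carries a trifluoromethyl group on C1, and the tert-butyl member carries a tert-butyl group on that atom. The alkyne in each member is terminal, with C1 triply bonded to C9 and a hydrogen on C9. The other partner is the same in both: a methyl-substituted pyrone, a six-membered ring of five carbons and one oxygen, with a carbonyl group beside the ring oxygen. In this ring C2 stands next to the carbonyl carbon, C8 next to the ring oxygen, and the methyl group sits on C6, between C7 and C8. In both members C2-C1 forms and C8-C9 forms, and no bond breaks. C1-C9 drops to a double bond, C2-C7 and C6-C8 each drop to a single bond, and C7-C6 rises to a double bond. The changed group stands directly on C1, an atom that gains a new bond. Each product is a bridged bicyclic lactone in which three bridges link C2 and C8: the alkene carbons C7 and C6, the carbonyl carbon and ring oxygen, and the alkene carbons C1 and C9.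

At 1.0 kcal/mol or less a gap counts as too close to call; all barriers here are electronic energies from one level, B3LYP-D3(BJ)/def2-SVP; each structure is the one optimised in the gas phase, with the solvent model added by a single-point calculation; the two barriers have the same kind of zero: the separated molecules.

The trifluoromethyl member comes to a barrier of 15.5 kcal/mol in the gas phase, the tert-butyl member to one of 18.5 kcal/mol: the two lie 3.0 kcal/mol apart, and the trifluoromethyl member has the lower barrier.

In a conductor-like polarizable continuum model of acetonitrile the barrier is 15.5 kcal/mol for the trifluoromethyl member and 19.4 kcal/mol for the tert-butyl member; the gap is 3.9 kcal/mol, and the lower barrier is the trifluoromethyl member's.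

Set against the gas phase, the conductor-like model of acetonitrile moves the trifluoromethyl member's barrier by 0.0 kcal/mol and the tert-butyl member's by +0.9 kcal/mol; the gap between the two, counted as the tert-butyl member's barrier less the trifluoromethyl member's, changes from +3.0 kcal/mol to +3.9 kcal/mol, by 0.9 kcal/mol.

Over 533 counted pairs, made of 315 reactions of this class, 1.2 kcal/mol is the median size of a barrier's move and 0.5 kcal/mol that of a gap's; eight of ten gaps move by 0.9 kcal/mol or less; where the gap is called in the gas phase, in 344 pairs, the order holds in the conductor-like model of acetonitrile in 308, turns in none and is too close to call in 36; this pair is one of those counted.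

Should a further pair of this class come up, the gap in the gas phase carries over to the conductor-like model of acetonitrile as it is, within 0.9 kcal/mol in eight cases of ten; a barrier by itself moves by 1.2 kcal/mol in the median, at least twice as far as a gap (0.5 kcal/mol); these numbers leave aside how near the continuum model comes to the truth.

With 0.9 kcal/mol, the move of this pair's gap lies within the allowance of 0.9 kcal/mol; the trifluoromethyl member has the lower barrier in the gas phase and in the conductor-like model of acetonitrile alike: the order holds.

How often such an estimate holds was counted on some computed cases of the class; for further cases it may hold less often.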